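In `CC(=O)N(C)[CH2:6][C:7](=O)[CH:5]=[N+:2]=[N-:8]>>CC(=O)N(C)[CH2:6][CH:5]=[C:7]=O.[N:2]#[N:8]`, C6-C5 has to be made, and C6-C7 and C5-N2 have to be broken. As drawn, from left to right, this step is a Wolff rearrangement.

What is the reactant? It is an open chain that ends in a diazo ketone, with no ring anywhere and a net charge of zero. C7 is a carbonyl carbon: it carries a double bond to its oxygen and single bonds to C6 and C5. C5 carries one hydrogen and, as drawn, a double bond to N2. N2 bears a formal plus charge and the terminal atom N8 a formal minus charge, with a double bond drawn between them.

What sits at the carbon that changes partners? C6 is a methylene carbon. Beside its two hydrogens and its bond to C7, it carries the amide nitrogen. That nitrogen bears a methyl group and an acetyl group, and these two groups are drawn unchanged on both sides of the arrow. The amide carbonyl takes no part in the list of changing bonds.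

Which atoms end up as a separate molecule? N2 and N8 do. They form neutral dinitrogen, drawn with a triple bond N2-N8, and neither atom bears a formal charge.

What is new in the organic product? C6 is bonded to C5 through the new bond C6-C5, and C7-C5 rises to a double bond. C5 bears C6 and its hydrogen, and C7 bears two double bonds, one to C5 and one to oxygen: the product is a ketene.

On geometries from B3LYP-D3(BJ)/def2-SVP throughout: electronic energies in the gas phase, with barriers from the reactant at its lowest located minimum. This step's barrier is 41.4 kcal/mol at M06-2X/def2-TZVP and 37.9 kcal/mol at ωB97M-V/def2-TZVP: it moves by -3.5 kcal/mol. Its class, 101 steps computed alike, has a median of -4.0 kcal/mol for that change, with eight of ten from -4.3 kcal/mol to -3.7 kcal/mol: this step lies over the upper end of that span. What to allow for on a next step of this class computed alike: 0.3 kcal/mol around the barrier at M06-2X/def2-TZVP with the class's median added, as in eight of ten or more of these steps. This step's own sum, 37.4 kcal/mol, misses its barrier at ωB97M-V/def2-TZVP by 0.5 kcal/mol: more than the allowance; with nothing added the two barriers lie 3.5 kcal/mol apart; this step is itself among the 101 steps counted.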